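`CC(C)/[CH:1]=[S+:6]/[O-:3].C[CH:7]=[CH2:4]>>CC(C)[C@H:1]1[S:6][O:3][CH2:4][C@@H:7]1C`

`CC(C)/[CH:1]=[S+:6]/[O-:3].O=C(C(F)(F)F)[CH:7]=[CH2:4]>>CC(C)[C@H:1]1[S:6][O:3][CH2:4][C@@H:7]1C(=O)C(F)(F)F`

Each of the two reactions drawn here, read from left to right, is a 1,3-dipolar cycloaddition of a sulfine (a thiocarbonyl oxide) to an alkene.

One group is swapped between these two drawings: the methyl member has a methyl group on C7, and the trifluoroacetyl member has a trifluoroacetyl group on that same carbon. The sulfine is the same molecule in both. It carries an isopropyl group on C1, C1 is double-bonded to the positively charged S6, and S6 holds the negatively charged O3. The alkene is propene in the methyl member and, in the trifluoroacetyl member, a vinyl ketone whose carbonyl carbon bears a trifluoromethyl group. In each case C4 is the bare methylene end of the alkene.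

The bond changes read the same for both reactions. The new bonds are C1-C7 and O3-C4. C1-S6 drops to a single bond, and so does C7-C4. The changed group stands directly on a reacting atom: C7 is one end of the new bond C1-C7. Each product is a saturated five-membered ring running C1, S6, O3, C4, C7, with sulfur and oxygen side by side and the formal charges gone. The isopropyl group stays on C1, and C7 keeps the methyl or trifluoroacetyl group.

The zero of both barriers is the separated molecules; the barriers are given in electronic energy, in the gas phase; no structure is optimised anew for either level: the geometries are those of B3LYP-D3(BJ)/def2-SVP; no lower barrier is named where the two lie within 1.0 kcal/mol.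

At M06-2X/def2-TZVP the barrier is 22.0 kcal/mol for the methyl member and 13.7 kcal/mol for the trifluoroacetyl member; the trifluoroacetyl member's is the lower by 8.3 kcal/mol.

At ωB97M-V/def2-TZVP one finds a barrier of 22.5 kcal/mol for the methyl member and of 14.5 kcal/mol for the trifluoroacetyl member, a gap of 8.0 kcal/mol with the trifluoroacetyl member as the lower.

With the change of level the methyl member's barrier moves by +0.5 kcal/mol and the trifluoroacetyl member's by +0.8 kcal/mol; the gap between the two, counted as the trifluoroacetyl member's barrier less the methyl member's, changes from -8.3 kcal/mol to -8.0 kcal/mol, by 0.3 kcal/mol.

For the 481 pairs counted in this class, which 378 reactions make up, by size, the median move is 0.3 kcal/mol for a barrier and 0.2 kcal/mol for a gap, and eight gaps of ten move by 0.4 kcal/mol or less; where the gap is called at M06-2X/def2-TZVP, in 337 pairs, the order holds at ωB97M-V/def2-TZVP in 320, turns in none and is too close to call in 17; this pair is one of those counted.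

Should a further pair of this class come up, the gap at M06-2X/def2-TZVP stands for the gap at ωB97M-V/def2-TZVP, give or take 0.4 kcal/mol in eight cases of ten; a barrier by itself moves by 0.3 kcal/mol in the median, more than a gap (0.2 kcal/mol) but less than twice as far; these numbers leave aside how near either level comes to the truth.

The gap of this pair moves by 0.3 kcal/mol, which lies within the 0.4 kcal/mol that covers eight cases of ten; and the order stands: the lower barrier is the trifluoroacetyl member's at M06-2X/def2-TZVP and at ωB97M-V/def2-TZVP.

How often such an estimate holds was counted on some computed cases of the class; for further cases it may hold less often.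

The members are compared by their exo transition states, and the endo ones are left out.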